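Student: Looking only at this step, `O=C1CC[N+:4](=[CH2:8])[N-:9]1.C[C:2](C)=[CH2:7]>>C[C:2]1(C)[CH2:8][N:4]2CCC(=O)[N:9]2[CH2:7]1`, how close can a forecaster get to its barrier and its transition state before any calculation?

Tutor: The forecaster's first thought was that N9 should be the nucleophilic end of the dipole and C8 the electrophilic end. Let us put names on everything before going on. The step drawn here, read from left to right, is a 1,3-dipolar cycloaddition of an azomethine imine to an alkene. Partner A is `[CH2:8]=[N+:4]1CCC(=O)[N-:9]1`, which bears N4, C8 and N9, and partner B is `[CH2:7]=[C:2](C)C`, which bears C2 and C7.

Look at partner A in the drawing. N4 carries the positive charge and is double-bonded to the methylene carbon C8, while N9 carries the negative charge and is joined to the carbonyl carbon of the ring. In partner B, C2 bears two methyl groups and is double-bonded to C7, a bare methylene end. Two bonds form, C8-C2 and N9-C7. C8-N4 drops to a single bond, and C2-C7 drops to a single bond. The product carries two five-membered rings that share a nitrogen-nitrogen bond.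

Now watch how the forecaster would go on from there. The forecaster pictured N9 closing on C7 and positive character building up at C2, where the two methyl groups should stabilise it. It reasoned that C8 would then close onto C2. The forecaster expected C8-C2 to lag N9-C7 at the transition state because the two methyl groups would shield C2. The forecaster concluded that the transition state would be central.

The barrier called for a separate estimate. The forecaster argued that the alkene would bring no activating group and that delocalisation into the carbonyl would steady the dipole. It reasoned that the new quaternary centre at C2 would add cost, while the methyl groups would help by easing the developing positive charge. It assumed that the complex of the two partners would already have paid much of the price of bringing them together, but that some tightening would still be needed. The forecaster then guessed a figure for the barrier from these costs.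

Now we open the calculation and take one question at a time. The path runs in one stage, with a single imaginary frequency of 400i cm-1 at its saddle point.

Take the carbon-carbon contact. The path ends with C8-C2 measuring 1.55 Å at the product end of the path, and the optimised saddle point has C8-C2 measuring 2.16 Å at the transition state. The forecast of 2.40 Å for C8-C2 proved 0.24 Å too long.

Over on the nitrogen side stand N9-C7 measuring 1.44 Å at the product end of the path and N9-C7 measuring 2.23 Å at the transition state. For this contact, the forecast of 2.10 Å for N9-C7 proved 0.13 Å too short, which counts as a hit.

Lengths are one ruler, and there is a second one to lay beside them. The bond orders are of Wiberg's kind, in the IAO basis and the charges are IAO charges, at B3LYP-D3(BJ)/def2-SVP. With that ruler, the new bonds stand at a bond order of 0.40 for C8-C2 at the transition state and a bond order of 0.32 for N9-C7. The two old double bonds of the drawing stand at a bond order of 1.35 for C8-N4 and a bond order of 1.48 for C2-C7. The imaginary mode offers its own view, and of the stretching of the two forming bonds in the imaginary mode, C8-C2 makes up 68%, while of the stretching of the two forming bonds in the imaginary mode, N9-C7 makes up 32%. C8-C2 stands at 41% of its change in bond order at the transition state, and N9-C7 stands at 33% of its change in bond order. The forecast that C8-C2 would lag N9-C7 does not hold: on these measures C8-C2 is slightly ahead. The two forming bonds have made 37% of their change in bond order on average. On the position of the saddle point, the blind forecast that the transition state would be central does not hold: the saddle point is early.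

Next, the frontier orbitals. Partner A has the HOMO of partner A at -6.2 eV at B3LYP-D3(BJ)/def2-SVP and the LUMO of partner A at -1.7 eV at B3LYP-D3(BJ)/def2-SVP. Partner B has the HOMO of partner B at -6.7 eV at B3LYP-D3(BJ)/def2-SVP and the LUMO of partner B at 0.5 eV at B3LYP-D3(BJ)/def2-SVP. The gap from the HOMO of partner A to the LUMO of partner B at B3LYP-D3(BJ)/def2-SVP, 6.7 eV, is larger than the gap from the HOMO of partner B to the LUMO of partner A at B3LYP-D3(BJ)/def2-SVP, 5.0 eV. How much charge has crossed between the partners at the saddle point? Partner A has taken up 0.03 e of charge at the transition state, and partner B has given up 0.03 e of charge at the transition state.

The energies come next, and the setting, unless another is named: free energy (low modes after Grimme, 1 atm), ωB97M-V/def2-TZVP//B3LYP-D3(BJ)/def2-SVP, the gas phase, with a barrier measured from the complex of the two partners. What does it take to bend the two partners into their saddle-point shapes? The electronic distortion energy of partner B at B3LYP-D3(BJ)/def2-SVP in the gas phase, 11.5 kcal/mol, is smaller than that of partner A, 14.7 kcal/mol. Set beside these costs stands an electronic interaction energy of -16.3 kcal/mol between the two distorted partners at the transition state at B3LYP-D3(BJ)/def2-SVP in the gas phase.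

Across the whole path there is a reaction energy of -28.6 kcal/mol in free energy (low modes after Grimme, 1 atm) between the minima at the two ends of the path at ωB97M-V/def2-TZVP//B3LYP-D3(BJ)/def2-SVP in the gas phase.

That leaves the free-energy barrier itself, the figure you asked about. Level after level on the same structures (the saddle point and the minima on both sides, from B3LYP-D3(BJ)/def2-SVP), the barrier in free energy (low modes after Grimme, 1 atm) above the complex of the two partners in the gas phase reads 21.6 kcal/mol at B3LYP-D3(BJ)/def2-SVP, 24.2 kcal/mol at M06-2X/6-311+G(d,p), 22.7 kcal/mol at M06-2X/6-31G(d), 25.8 kcal/mol at M06-2X/def2-TZVP and 24.7 kcal/mol at ωB97M-V/def2-TZVP. The blind forecast of 24.0 kcal/mol for the barrier in free energy (low modes after Grimme, 1 atm) above the complex of the two partners at ωB97M-V/def2-TZVP//B3LYP-D3(BJ)/def2-SVP in the gas phase proved 0.7 kcal/mol too low, which counts as a hit.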